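`FC(F)[C:1]#[N+:5][S-:9].C[C:6](C)=[CH:4]OC(F)(F)F>>C[C:6]1(C)[S:9][N:5]=[C:1](C(F)F)[C@H:4]1OC(F)(F)F`

`[CH:1]#[N+:5][S-:9].C[C:6](C)=[CH:4]OC(F)(F)F>>C[C:6]1(C)[S:9][N:5]=[CH:1][C@@H:4]1OC(F)(F)F`

One class holds both reactions shown: taken from left to right as drawn, either one is a 1,3-dipolar cycloaddition of a nitrile sulfide to an alkene.

The difluoromethyl member and the hydrogen member have the same alkene on the left-hand side: its double bond joins C4 and C6, with two methyl groups on C6, and a hydrogen and a trifluoromethoxy group on C4. Beside the alkene stands, in each member, a nitrile sulfide, the chain C1, N5, S9, with a triple bond between C1 and N5, a positive formal charge on N5 and a negative one on S9. The right-hand side of each member is one uncharged molecule with a five-membered ring of one sulfur, one nitrogen and three carbon atoms. The ring runs through C6, S9, N5, C1 and C4 and closes on C6. The right-hand side has two bonds that the left-hand side has not: C1-C4 and S9-C6. C4-C6 drops to a single bond, and C1-N5, drawn triple on the left-hand side, is drawn double on the right-hand side. No pair of atoms bonded on the left-hand side comes apart, and the formal charges on N5 and S9 are gone. The one changed group sits on C1, an atom whose bonds change: the difluoromethyl member has a difluoromethyl group there, the hydrogen member a hydrogen. On the left-hand side this group stands at the carbon end of the nitrile sulfide; on the right-hand side it stands on the ring, on C1 between N5 and C4.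

Neither the level nor the medium changes: each number is a reaction energy at B3LYP-D3(BJ)/def2-SVP in the gas phase; one definition serves both members: right-hand side less left-hand side, taken between the separate, relaxed molecules of the two sides; a difference of 1.0 kcal/mol or less is too close to call; above that, the lower reaction energy is the more negative or less positive one; the structures of reactants and products were optimised once, at B3LYP-D3(BJ)/def2-SVP, and their harmonic frequencies come from that level too; in the free energies the temperature is 298.15 K and each molecule is an ideal gas at 1 atm; where two molecules become one, the free motion of two is traded for vibration in one, and the entropy so lost puts the reaction energy in free energy above the electronic one.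

Taken in electronic energy, the reaction energy is -49.2 kcal/mol in the difluoromethyl member's case and -42.8 kcal/mol in the hydrogen member's; the difference comes to 6.4 kcal/mol, and the lower value belongs to the difluoromethyl member.

The difluoromethyl member has a reaction energy of -30.0 kcal/mol in free energy, the hydrogen member one of -25.6 kcal/mol; the difluoromethyl member's reaction energy is the lower of the two, by 4.4 kcal/mol.

The difference, the hydrogen member's reaction energy less the difluoromethyl member's, is itself a reaction energy: that of a formal exchange, the hydrogen member's reaction run forwards and the difluoromethyl member's run backwards.

On going from electronic energy to free energy the reaction energy of the difluoromethyl member shifts by +19.2 kcal/mol, the one of the hydrogen member by +17.2 kcal/mol; that takes the difference from +6.4 kcal/mol to +4.4 kcal/mol: a change of 2.0 kcal/mol.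

Within the class (1,131 counted pairs from 621 reactions), one reaction energy shifts by 17.4 kcal/mol and a pair's difference by 0.7 kcal/mol (median sizes); in eight pairs out of ten the difference changes by 1.4 kcal/mol at most; 879 pairs can be ranked in electronic energy, and in free energy the ranking is unchanged in 802, reversed in none and lost, as too close, in 77; this pair is part of that count.

If the pair is a new one of this class, the difference in free energy can be put equal to the one in electronic energy, a rule that is off by 1.4 kcal/mol or less eight times out of ten; the ranking is kept in 802 of 879 ranked pairs; one reaction energy alone shifts by 17.4 kcal/mol in the median, at least double the 0.7 kcal/mol of a difference; whether the harmonic treatment is right in itself, these counts do not say.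

In this pair the difference changes by 2.0 kcal/mol, outside the rule's 1.4 kcal/mol; the difluoromethyl member stays the lower member, in electronic energy and in free energy.

How often such an estimate holds was counted on some computed cases of the class; for further cases it may hold less often.

On the same geometries the more reliable ωB97M-V/def2-TZVP gives electronic reaction energies of -56.8 kcal/mol for the difluoromethyl member and -49.8 kcal/mol for the hydrogen member.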